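`C=C/[CH:8]=[CH:6]\[CH:5]=[CH:2]/[CH2:7]c1ccc(F)cc1>>C=C[CH2:8]/[CH:6]=[CH:5]\[CH:2]=[CH:7]\c1ccc(F)cc1`

`C=C/[CH:8]=[CH:6]\[CH:5]=[CH:2]/[CH2:7]CO>>C=C[CH2:8]/[CH:6]=[CH:5]\[CH:2]=[CH:7]\CO`

Each of the two reactions drawn here, read from left to right, is a [1,5]-sigmatropic hydrogen shift.

The one change between the two structures is the group on C7: a 4-fluorophenyl ring in the 4-fluorophenyl member, a hydroxymethyl group in the hydroxymethyl member. C7 is itself a reacting atom, the carbon that carries H7 in the reactant. Apart from that group, the two reactants share one skeleton: an open chain of seven carbons with three conjugated double bonds, running from a terminal vinyl group through C8, C6, C5 and C2 to the saturated carbon C7, which bears two hydrogens. The 4-fluorophenyl ring is joined through the ring carbon para to its fluorine; the hydroxymethyl group is joined through its methylene carbon, which carries the hydroxyl. In both members the H7-C8 bond forms and the H7-C7 bond breaks. In the same step C2-C5 and C6-C8 each drop to a single bond, while C7-C2 and C5-C6 each rise to a double bond. Each product keeps the terminal vinyl group, which now stands on C8, a methylene carbon holding the former H7. The conjugated diene of C6, C5, C2 and C7 extends from C8, and C7 keeps the group of its member and one hydrogen.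

All barriers here come from one level, B3LYP-D3(BJ)/def2-SVP, in the gas phase; a barrier means, for both members, the height above the reactant at its lowest located minimum; both kinds of energy rest on the geometries computed at B3LYP-D3(BJ)/def2-SVP, and the harmonic frequencies are computed there too; a gap is called only where it is larger than 1.0 kcal/mol; a free energy here means 298.15 K and an ideal gas at 1 atm for every molecule. In electronic energy one finds a barrier of 35.9 kcal/mol for the 4-fluorophenyl member and of 43.0 kcal/mol for the hydroxymethyl member, a gap of 7.1 kcal/mol with the 4-fluorophenyl member as the lower. In free energy the calculation gives 34.6 kcal/mol for the 4-fluorophenyl member and 39.9 kcal/mol for the hydroxymethyl member; between the two lies a gap of 5.3 kcal/mol, the 4-fluorophenyl member being the lower. The 4-fluorophenyl member's barrier moves by -1.3 kcal/mol from electronic energy to free energy, the hydroxymethyl member's by -3.1 kcal/mol; the hydroxymethyl member's barrier less the 4-fluorophenyl member's makes a gap of +7.1 kcal/mol before the change and of +5.3 kcal/mol after, a move of 1.8 kcal/mol. For the 146 pairs counted in this class, which 105 reactions make up, a barrier's move has a median size of 1.7 kcal/mol, a gap's move one of 0.3 kcal/mol, and eight of ten gaps move by no more than 0.8 kcal/mol; counted over the 58 pairs whose gap is called in electronic energy: the same order in free energy in 53, the other order in none, too close to call in 5; the count holds this pair too. As for a further pair of this class, the gap in free energy is estimated as the gap in electronic energy, plus or minus 0.8 kcal/mol in eight cases of ten; a single barrier is another matter: its median move, 1.7 kcal/mol, is at least twice the gap's, 0.3 kcal/mol; what is counted is how the change of the kind of energy carries through a pair, not the error of the harmonic treatment. For this pair the gap's move is 1.8 kcal/mol: beyond the 0.8 kcal/mol of eight in ten; the 4-fluorophenyl member has the lower barrier in electronic energy and in free energy alike: the order holds.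

How often such an estimate holds was counted on some computed cases of the class; for further cases it may hold less often.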